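What bonds form when the diene `[CH2:8]=[CH:7]/[CH:3]=[CH:2]/C` meets the dienophile `[CH2:1]=[C:4]1CCOC1=O`, and how do the four rival paths of this cycloaddition compare at their transition states?

All four paths start from these same two molecules, and they part in two ways. The diene ends in C2, which carries the methyl group, and in C8, a methylene end. The dienophile's double bond joins C4, the ring carbon next to the carbonyl group, to C1, a methylene end.

The first choice is the connection. On the meta connection, `C/[CH:2]=[CH:3]/[CH:7]=[CH2:8].O=C1OCC[C:4]1=[CH2:1]>>C[C@@H:2]1[CH:3]=[CH:7][CH2:8][C@@:4]2(CCOC2=O)[CH2:1]1`, C8-C4 and C2-C1 form, and C1 stands between C2 and C4 in the new six-membered ring. On the ortho connection, `C/[CH:2]=[CH:3]/[CH:7]=[CH2:8].O=C1OCC[C:4]1=[CH2:1]>>C[C@H:2]1[CH:3]=[CH:7][CH2:8][CH2:1][C@@:4]12CCOC2=O`, C8-C1 and C2-C4 form, and C2 and C4 become neighbours in that ring. Either way C4 belongs to two rings in the product, the new six-membered ring and the five-membered ring of the dienophile. In every product C7-C3 rises to a double bond, while C8-C7, C3-C2 and C4-C1 each drop to a single bond.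

The second choice is the orientation. In the endo form the carbonyl group in the dienophile's ring points towards the diene's two inner carbons, C7 and C3, and in the exo form it points away from them. The reactions as drawn are the endo meta and the exo ortho path. Their partners are the exo meta path, with the product `C[C@@H]1C=CC[C@]2(CCOC2=O)C1`, and the endo ortho path, with the product `C[C@H]1C=CCC[C@]12CCOC2=O`. On each path the reacting atoms form a ring of six atoms at the transition state.

Three questions are open. How far has each new bond come at each transition state? How high is each barrier? Which connection and which orientation have the lowest barrier, and can the calculation separate them?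

For the progress of the bonds, note that bond orders are Wiberg bond orders in the IAO basis, at B3LYP-D3(BJ)/def2-SVP. Begin with the meta connection in its endo form. C8-C4 has made 28% of its change in bond order at the transition state of the endo meta path, and C2-C1 has made 43% of its change in bond order. On average the two forming bonds stand at 35% of their change in bond order. For the energies from here on, the level is ωB97M-V/def2-TZVP//B3LYP-D3(BJ)/def2-SVP in the gas phase, the energies are given in electronic energy and a barrier is counted from the separated molecules, unless something else is named. This path has a barrier on the endo meta path of 18.4 kcal/mol in electronic energy above the separated molecules at ωB97M-V/def2-TZVP//B3LYP-D3(BJ)/def2-SVP in the gas phase. Its product side comes to a reaction energy of -46.6 kcal/mol in electronic energy between the separate, relaxed molecules of the two sides at ωB97M-V/def2-TZVP//B3LYP-D3(BJ)/def2-SVP in the gas phase on the endo meta path.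

The meta connection in its exo form comes next. C8-C4 has made 28% of its change in bond order at the transition state of the exo meta path, and C2-C1 has made 43% of its change in bond order. On average the two forming bonds stand at 35% of their change in bond order. This path has a barrier on the exo meta path of 17.4 kcal/mol in electronic energy above the separated molecules at ωB97M-V/def2-TZVP//B3LYP-D3(BJ)/def2-SVP in the gas phase. Its product side comes to a reaction energy of -45.1 kcal/mol in electronic energy between the separate, relaxed molecules of the two sides at ωB97M-V/def2-TZVP//B3LYP-D3(BJ)/def2-SVP in the gas phase on the exo meta path.

Now the ortho connection in its exo form. C8-C1 has made 49% of its change in bond order at the transition state of the exo ortho path, and C2-C4 has made 23% of its change in bond order. On average the two forming bonds stand at 36% of their change in bond order. This path has a barrier on the exo ortho path of 16.9 kcal/mol in electronic energy above the separated molecules at ωB97M-V/def2-TZVP//B3LYP-D3(BJ)/def2-SVP in the gas phase. Its product side comes to a reaction energy of -46.1 kcal/mol in electronic energy between the separate, relaxed molecules of the two sides at ωB97M-V/def2-TZVP//B3LYP-D3(BJ)/def2-SVP in the gas phase on the exo ortho path.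

The ortho connection in its endo form remains. C8-C1 has made 47% of its change in bond order at the transition state of the endo ortho path, and C2-C4 has made 24% of its change in bond order. On average the two forming bonds stand at 35% of their change in bond order. This path has a barrier on the endo ortho path of 18.2 kcal/mol in electronic energy above the separated molecules at ωB97M-V/def2-TZVP//B3LYP-D3(BJ)/def2-SVP in the gas phase. Its product side comes to a reaction energy of -45.5 kcal/mol in electronic energy between the separate, relaxed molecules of the two sides at ωB97M-V/def2-TZVP//B3LYP-D3(BJ)/def2-SVP in the gas phase on the endo ortho path.

Now the verdict, beginning with the two exo paths. The barrier in electronic energy above the separated molecules at ωB97M-V/def2-TZVP//B3LYP-D3(BJ)/def2-SVP in the gas phase of the exo ortho path and that of the exo meta path lie 0.5 kcal/mol apart, which counts as about the same. The exo ortho path and the exo meta path lie too close to name a winner. The series as a whole shows a range of 1.5 kcal/mol between the lowest and the highest value of the barrier in electronic energy above the separated molecules at ωB97M-V/def2-TZVP//B3LYP-D3(BJ)/def2-SVP in the gas phase in the series. Within the ortho connection, the barrier in electronic energy above the separated molecules at ωB97M-V/def2-TZVP//B3LYP-D3(BJ)/def2-SVP in the gas phase on the endo ortho path, 18.2 kcal/mol, is higher than that on the exo ortho path, 16.9 kcal/mol. Across both connection and orientation, the barrier in electronic energy above the separated molecules at ωB97M-V/def2-TZVP//B3LYP-D3(BJ)/def2-SVP in the gas phase on the exo ortho path, 16.9 kcal/mol, is lower than that on the endo meta path, 18.4 kcal/mol. For the remaining crossed pair, the barrier in electronic energy above the separated molecules at ωB97M-V/def2-TZVP//B3LYP-D3(BJ)/def2-SVP in the gas phase on the exo meta path, 17.4 kcal/mol, and that on the endo ortho path, 18.2 kcal/mol, are about the same.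

How evenly do the two new bonds grow at each transition state? In rising order of the synchronicity at the transition state: the exo ortho path, 0.64, and the endo ortho path, 0.68, about the same; the endo meta path, 0.78, and the exo meta path, 0.80, about the same. In the ortho pair, which of the two new bonds has come further? At the transition state of the exo ortho path, C2-C4 is less advanced than C8-C1, and C8-C1 is further along than C2-C4 at the transition state of the endo ortho path. And where on the path do the four saddle points stand? The transition state is early in all four paths.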